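Study note on one step, structures in front of me: `N(C(c1ccc(-[c:1]2[n:7][n:11][c:6]([n:8][n:2]2)C)cc1)=O)[C@H]1c2nc[nH]c2N=CN1C.C1[C@@H]2[CH:3]=[CH:9][C@H]1CC2>>[C@H]12[C@H:9]3[C@@:1]4(c5ccc(cc5)C(=O)N[C@H]5c6nc[nH]c6N=CN5C)[N:7]=[N:11][C@:6](C)([N:8]=[N:2]4)[C@H:3]3[C@@H](C2)CC1`.

The forecaster thought of the tetrazine ring as electron-poor, with C1 and C6 as the carbons that meet C9 and C3 of the norbornene. The forecaster was shown the structures, the changing bonds, the method and the questions, and no number. The drawing shows a cycloaddition of an alkene to a tetrazine, as far as the bicycle that still holds nitrogen.

Reading the drawing: two bonds form, C1-C9 and C6-C3. C1 carries the benzene ring with the para amide, and C6 carries the methyl group. In the product C9-C3 has dropped to a single bond, while N8-N2 and N7-N11 have risen to double bonds.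

Now the barrier. The forecaster reasoned that the cost would lie mainly in bending the flat tetrazine into a boat and pyramidalizing the alkene carbons. The forecaster judged the norbornene to be partly predistorted and so a good partner. The low-lying empty orbital of the tetrazine should help, and the aryl group with its para amide should lower it further. The methyl group on C6 should raise that orbital a little. The forecaster argued that dispersion attraction between the partners would offset part of the distortion cost. From these points the forecaster inferred a figure for the barrier.

Then the two forming bonds. The forecaster mistakenly reasoned that C1 would be the more electrophilic carbon, with its accepting aryl group able to stabilize developing charge by conjugation, though such a group makes the far carbon, C6, the electrophilic end. In the forecaster's picture, C6 should be somewhat deactivated by the donating methyl group. The forecaster expected C1-C9 to be the shorter of the two forming bonds at the saddle point, and it expected C6-C3 to be the longer.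

Over to the calculation. Behind the geometries and energies stands OrbMol v2 (a neural network potential). The potential was fitted to ωB97M-V with def2-TZVPD. Energies and geometries both carry a correction from a small network trained on similar steps at the potential's target DFT level. Barriers are counted from the separated molecules, in gas-phase electronic energy.

On the energy side, the step comes with a -28.9 kcal/mol reaction energy between the separate, relaxed molecules of the two sides. The climb comes out as a 7.9 kcal/mol barrier. The blind guess of 9.0 kcal/mol for the barrier proved 1.1 kcal/mol too high. The barrier rests on a single starting conformer.

Next, the electrons at the transition state. Bond orders (Wiberg) and charges are from GFN2-xTB. Looking at the two partners, the substrate has taken up electron density at the transition state, and the norbornene has given up electron density at the saddle point. Around C1 the calculation shows N2-C1 with a bond order of 1.22 in the transition state and C1-N7 with a bond order of 1.25. Around C6 the picture has C6-N8 with a bond order of 1.22 and C6-N11 with a bond order of 1.25. The two nitrogen-nitrogen bonds come out as N8-N2 with a bond order of 1.55 and N7-N11 with a bond order of 1.51. The norbornene contributes C9-C3 with a bond order of 1.52. The forming bonds stand at C1-C9 with a bond order of 0.26 and C6-C3 with a bond order of 0.30.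

Last, the distances. The new bonds in the computed product are a C1-C9 distance of 1.56 Å at the product end and a C6-C3 distance of 1.55 Å at the path's end. Turning to the forming bonds, the computed structure has a C1-C9 separation of 2.20 Å at the saddle point. The forecast of 2.19 Å for C1-C9 turned out 0.01 Å too short. Next comes a C6-C3 distance of 2.15 Å in the transition state. The forecast of 2.29 Å for C6-C3 ended up 0.14 Å too long.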